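`CCC[N:1](C)C.C=C[CH2:4][Cl:9]`

Look at the two molecules as drawn, and look first at the atoms that react. N1 carries two methyl groups and a propyl chain, and it has no hydrogen. C4 is a methylene carbon that bears a vinyl group and Cl9. Here is the step on the board: `CCC[N:1](C)C.C=C[CH2:4][Cl:9]>>C=C[CH2:4][N+:1](C)(C)CCC.[Cl-:9]`. What changes? N1-C4 forms and C4-Cl9 breaks, and you can read that straight off the labels. Now count charges. The left side is two neutral molecules, and the right side is a cation with four carbon groups on N1 beside a chloride anion.

The step drawn here, read from left to right, is a Menshutkin reaction (an amine with an alkyl halide).

What should you expect before any number appears? From the structures one would expect a primary carbon such as C4 to be easy to reach. The forecaster argued that the vinyl group would conjugate with C4 in the transition state and lower the barrier against a saturated primary chloride. The forecaster judged that the methyl groups and the propyl chain would leave N1 reasonably nucleophilic. The forecaster thought chloride a moderate leaving group that would give a barrier above those of bromide and iodide. The forecaster reasoned that charge made from neutral partners would cost energy. It reasoned that the polar continuum would recover that cost largely but not completely. It also expected the strong nitrogen-carbon bond to make up for allylic stabilisation that it mistakenly thought was lost between reactant and product, though C4 is a saturated allylic carbon in both. The forecaster concluded that the barrier would be within reach and that the reaction energy would be negative.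

So how high is it? To answer, you need a convention. Energies are given in electronic energy at ωB97M-V/def2-TZVP//B3LYP-D3(BJ)/ma-def2-SVP (with p functions on hydrogen) in a conductor-like polarizable continuum model of acetonitrile, unless something else is named, and a barrier is counted from the separated molecules; the geometries were optimised in that medium too. The calculation gives a barrier of 11.4 kcal/mol in electronic energy above the separated molecules at ωB97M-V/def2-TZVP//B3LYP-D3(BJ)/ma-def2-SVP (with p functions on hydrogen) in a conductor-like polarizable continuum model of acetonitrile. The blind forecast of 21.0 kcal/mol for the barrier in electronic energy above the separated molecules at ωB97M-V/def2-TZVP//B3LYP-D3(BJ)/ma-def2-SVP (with p functions on hydrogen) in a conductor-like polarizable continuum model of acetonitrile lies 9.6 kcal/mol over the calculated value.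

Is that the barrier, then? It is one of several correct numbers for the same saddle point. Start from the bare electronic energy and walk up the ladder. Zero-point energy is the vibrational energy that a molecule keeps even at the bottom of its potential well. Include it and you reach a barrier of 12.2 kcal/mol in electronic energy with zero-point energy above the separated molecules at ωB97M-V/def2-TZVP//B3LYP-D3(BJ)/ma-def2-SVP (with p functions on hydrogen) in a conductor-like polarizable continuum model of acetonitrile. Enthalpy is the next rung, with a barrier of 12.3 kcal/mol in enthalpy above the separated molecules at ωB97M-V/def2-TZVP//B3LYP-D3(BJ)/ma-def2-SVP (with p functions on hydrogen) in a conductor-like polarizable continuum model of acetonitrile. What happens with free energy? The harmonic treatment brings a barrier of 23.7 kcal/mol in free energy (harmonic, 1 atm) above the separated molecules at ωB97M-V/def2-TZVP//B3LYP-D3(BJ)/ma-def2-SVP (with p functions on hydrogen) in a conductor-like polarizable continuum model of acetonitrile. Treat the low modes after Grimme and you find a barrier of 24.5 kcal/mol in free energy (low modes after Grimme, 1 atm) above the separated molecules at ωB97M-V/def2-TZVP//B3LYP-D3(BJ)/ma-def2-SVP (with p functions on hydrogen) in a conductor-like polarizable continuum model of acetonitrile. Change the standard state in that treatment and you land on a barrier of 22.6 kcal/mol in free energy (low modes after Grimme, 1 M) above the separated molecules at ωB97M-V/def2-TZVP//B3LYP-D3(BJ)/ma-def2-SVP (with p functions on hydrogen) in a conductor-like polarizable continuum model of acetonitrile. The harmonic treatment at the same standard state has a barrier of 21.8 kcal/mol in free energy (harmonic, 1 M) above the separated molecules at ωB97M-V/def2-TZVP//B3LYP-D3(BJ)/ma-def2-SVP (with p functions on hydrogen) in a conductor-like polarizable continuum model of acetonitrile.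

Now ask a different question: where do you start counting? Everything so far stands on the separated molecules. The two partners also form a complex at the reactant end of the path, and that minimum is a starting point of its own. From that minimum the calculation reports a barrier of 12.5 kcal/mol in electronic energy above the complex of the two partners at ωB97M-V/def2-TZVP//B3LYP-D3(BJ)/ma-def2-SVP (with p functions on hydrogen) in a conductor-like polarizable continuum model of acetonitrile. The same zero carries a barrier of 14.2 kcal/mol in free energy (low modes after Grimme, 1 M) above the complex of the two partners at ωB97M-V/def2-TZVP//B3LYP-D3(BJ)/ma-def2-SVP (with p functions on hydrogen) in a conductor-like polarizable continuum model of acetonitrile.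

Last question: where does the step lead? The path ends with a -24.5 kcal/mol reaction energy in electronic energy between the minima at the two ends of the path at ωB97M-V/def2-TZVP//B3LYP-D3(BJ)/ma-def2-SVP (with p functions on hydrogen) in a conductor-like polarizable continuum model of acetonitrile. The separated molecules show a -19.7 kcal/mol reaction energy in electronic energy between the separate, relaxed molecules of the two sides at ωB97M-V/def2-TZVP//B3LYP-D3(BJ)/ma-def2-SVP (with p functions on hydrogen) in a conductor-like polarizable continuum model of acetonitrile. The calculation also holds a -28.9 kcal/mol reaction energy in electronic energy between the minima at the two ends of the path at B3LYP-D3(BJ)/ma-def2-SVP (with p functions on hydrogen) in a conductor-like polarizable continuum model of acetonitrile. The blind forecast of -6.0 kcal/mol for the reaction energy in electronic energy between the separate, relaxed molecules of the two sides at ωB97M-V/def2-TZVP//B3LYP-D3(BJ)/ma-def2-SVP (with p functions on hydrogen) in a conductor-like polarizable continuum model of acetonitrile lies 13.7 kcal/mol over the calculated value.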